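`C[C:6]#[N+:1][O-:8].COC[C:4]#[CH:5]>>COC[c:4]1[c:6](C)[n:1][o:8][cH:5]1`

`C1CC1[C:6]#[N+:1][O-:8].COC[C:4]#[CH:5]>>COC[c:4]1[c:6](C2CC2)[n:1][o:8][cH:5]1`

One class holds both reactions shown: taken from left to right as drawn, either one is a 1,3-dipolar cycloaddition of a nitrile oxide to an alkyne.

The single change between the two structures lies on C6: the methyl member carries a methyl group there, the cyclopropyl member a cyclopropyl group. The left-hand side of each reaction holds a nitrile oxide and an alkyne. In the nitrile oxide, C6 is triply bonded to N1, which bears a positive formal charge and is singly bonded to O8, which bears a negative one. The alkyne is the same in both members: C4 and C5 share a triple bond, C5 carries a hydrogen, and C4 carries a methoxymethyl group. The right-hand side of each reaction holds one molecule, a five-membered ring that runs C4, C6, N1, O8, C5 and back to C4, with neither formal charge. Two bonds form, C6-C4 and O8-C5, and these close the ring. The triple bonds C6-N1 and C4-C5 are gone; each of these atom pairs is joined by a double bond in the ring. The changed group is bonded directly to C6, an atom whose bonds change, on both sides: on the left-hand side at the carbon end of the nitrile oxide, on the right-hand side at the ring carbon between C4 and N1.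

A difference of 1.0 kcal/mol or less is too close to call; above that, the lower reaction energy is the more negative or less positive one; the reaction energies compared are electronic ones, from the single level B3LYP-D3(BJ)/def2-SVP; structures are not part of the comparison: reactants and products are the gas-phase ones in both media; right-hand side less left-hand side, taken between the separate, relaxed molecules of the two sides: that is either member's reaction energy. The methyl member's reaction energy in the gas phase amounts to -82.2 kcal/mol, the cyclopropyl member's to -83.5 kcal/mol; the difference comes to 1.3 kcal/mol, and the lower value belongs to the cyclopropyl member. The reaction energies in a conductor-like polarizable continuum model of acetonitrile are -79.5 kcal/mol (the methyl member) and -80.6 kcal/mol (the cyclopropyl member), so that the cyclopropyl member lies 1.1 kcal/mol lower. The difference, the cyclopropyl member's reaction energy less the methyl member's, is what a formal exchange would cost or give: the cyclopropyl member's reaction forwards together with the methyl member's backwards. On going from the gas phase to the conductor-like model of acetonitrile the reaction energy of the methyl member shifts by +2.7 kcal/mol, the one of the cyclopropyl member by +2.9 kcal/mol; with its sign, the difference is -1.3 kcal/mol before and -1.1 kcal/mol after the change, 0.2 kcal/mol apart. For 101 pairs from 82 reactions of the class, one reaction energy shifts by 2.1 kcal/mol and a pair's difference by 0.4 kcal/mol (median sizes); in eight pairs out of ten the difference changes by 0.9 kcal/mol at most; 61 pairs can be ranked in the gas phase, and in the conductor-like model of acetonitrile the ranking is unchanged in 55, reversed in none and lost, as too close, in 6; that count includes this pair. Given a further pair from this class, carry the difference in the gas phase over unchanged; eight times out of ten the difference in the conductor-like model of acetonitrile lies within 0.9 kcal/mol of that; the lower member stays the lower in 55 of 61 pairs that can be ranked; for a single reaction energy the median shift is 2.1 kcal/mol, two times the difference's 0.4 kcal/mol or more; the counts compare one setting with the other and give no verdict on the continuum model. This pair: a change of 0.2 kcal/mol in the difference, within the 0.9 kcal/mol that covers eight pairs in ten; the cyclopropyl member stays the lower member, in the gas phase and in the conductor-like model of acetonitrile.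

How often such an estimate holds was counted on some computed cases of the class; for further cases it may hold less often.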